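The 2-methoxyphenyl member: `COc1ccccc1[C:9]1=[CH:6][CH:1]=[CH:7][CH2:4][S:3]1>>COc1ccccc1[C:9](/[CH:6]=[CH:1]\[CH:7]=[CH2:4])=[S:3]`. The methoxycarbonyl member: `COC(=O)[C:9]1=[CH:6][CH:1]=[CH:7][CH2:4][S:3]1>>COC(=O)[C:9](/[CH:6]=[CH:1]\[CH:7]=[CH2:4])=[S:3]`.

As drawn, from left to right, either reaction is a six-electron ring opening of a 2H-thiopyran, in which the bond from sulfur to the saturated ring carbon breaks, to an open-chain thiocarbonyl compound with a cis middle double bond.

Same in both: the ring and what happens to it. Each reactant is a six-membered ring of five carbons and one sulfur. Going round from the sulfur: S3, then the saturated methylene carbon C4, then C7, C1, C6 and C9, and back to S3, with C7-C1 and C6-C9 drawn double. The one bond that breaks is S3-C4, and no new bond forms between atoms that were apart. Along the chain, as drawn, C7-C1 drops to a single bond and C6-C9 drops to a single bond; C4-C7 rises to a double bond, C1-C6 rises to a double bond and S3-C9 rises to a double bond.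

What differs is the one group on C9. The 2-methoxyphenyl member has a benzene ring there, with a methoxy group on the ring position next to the point of attachment. The methoxycarbonyl member has a methyl ester group there, attached through its carbonyl carbon. C9 is bonded to S3: the group stands one atom away from the breaking bond, on neither of its ends. Each product is an open chain running from the terminal methylene C4 through C7, C1 and C6 to C9, which keeps its group and ends the chain with a double bond to S3.

Which barrier is the lower is said only for gaps over 1.0 kcal/mol; each structure is optimised at B3LYP-D3(BJ)/def2-SVP, and the harmonic frequencies are computed on it at the same level; the zero of both barriers is the reactant at its lowest located minimum; the level and the medium stay the same throughout: B3LYP-D3(BJ)/def2-SVP, in the gas phase; the free energies are for 298.15 K, each molecule taken as an ideal gas at 1 atm. The 2-methoxyphenyl member comes to a barrier of 26.3 kcal/mol in electronic energy, the methoxycarbonyl member to one of 28.5 kcal/mol: the two lie 2.2 kcal/mol apart, and the 2-methoxyphenyl member has the lower barrier. The 2-methoxyphenyl member's barrier stands at 24.6 kcal/mol and the methoxycarbonyl member's at 26.8 kcal/mol in free energy: the 2-methoxyphenyl member has the lower barrier, by 2.2 kcal/mol. With the change of the kind of energy the 2-methoxyphenyl member's barrier moves by -1.7 kcal/mol and the methoxycarbonyl member's by -1.7 kcal/mol; the gap, the methoxycarbonyl member's barrier less the 2-methoxyphenyl member's, stays at +2.2 kcal/mol: unchanged to the tenth. With 263 pairs of 242 reactions of this class counted, a single barrier moves by a median of 1.6 kcal/mol, the gap of a pair by a median of 0.2 kcal/mol, signs left aside; eight of ten gaps stay within 0.7 kcal/mol; counted over the 160 pairs whose gap is called in electronic energy: the same order in free energy in 150, the other order in none, too close to call in 10; the count takes in this pair too. Turning to a further pair of the class, carry the gap over from electronic energy to free energy unchanged and allow 0.7 kcal/mol, which covers eight cases of ten; against a gap's 0.2 kcal/mol, a barrier's own median move is 1.6 kcal/mol: twice as much or more; how true the harmonic treatment is lies outside these numbers. For this pair the gap's move is 0.0 kcal/mol: within the 0.7 kcal/mol that covers eight cases of ten; the 2-methoxyphenyl member has the lower barrier in electronic energy and in free energy alike: the order holds.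

How often such an estimate holds was counted on some computed cases of the class; for further cases it may hold less often.

Outside that comparison, on the same geometries, the more reliable ωB97M-V/def2-TZVP gives electronic barriers of 33.1 kcal/mol for the 2-methoxyphenyl member and 35.8 kcal/mol for the methoxycarbonyl member.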